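The ketene `C[CH:2]=[C:5]=O` carries a methyl group and a hydrogen on its terminal carbon C2, and its central carbon C5 holds the oxygen. The aldehyde `[O:9]=[CH:8]C(F)F` has a hydrogen and a difluoromethyl group on its carbon C8, which is double-bonded to O9.

What has to change between these two molecules and the product? Two bonds form, C2-C8 and C5-O9. C2-C5 drops to a single bond, and C8-O9 drops to a single bond as well. In the product, C2 is bonded to C5 and C8, O9 links C5 to C8, and C5 keeps its carbonyl oxygen. The product `C[C@@H]1C(=O)O[C@H]1C(F)F` is a ring of four atoms, three carbons and one oxygen.

What should happen, judged from the structures alone? The forecaster reasoned that C2 would be the nucleophilic end of the ketene. It judged that C5 would be the electrophilic carbon of that partner. The forecaster argued that the two fluorines would make C8 a stronger electrophile and O9 a weaker donor. It expected that C2 would reach C8 first and that O9 would then swing onto C5 to close the ring. This sequence should give a path in two stages through a single saddle. The transition state should be central. The forecaster reasoned that both partners would have to distort, and it guessed a figure for the barrier above their weakly bound complex.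

Now the calculation, and two conventions for all that comes next. Unless something else is named, an energy here is an electronic energy at B3LYP-D3(BJ)/def2-SVP in the gas phase, and a barrier is counted from the complex of the two partners. Throughout, by bond order is meant the Wiberg bond order in the IAO basis.

Where on the path does the transition state stand? The transition state lies at 37% of the stretch of the path in which the bonds change. The blind forecast that the transition state would be central does not hold: judged by how far the bond changes have come, the transition state is early.

What do the two new bonds look like at that spot? The eye goes to the atoms that will make up the ring, where 37% into the stretch of the path in which the bonds change, the electronic energy at B3LYP-D3(BJ)/def2-SVP in the gas phase stands at 23.2 kcal/mol above the complex of the two partners; C2-C8 is 2.09 Å long (bond order 0.39), C5-O9 is 2.03 Å long (0.28).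

How high is this saddle? The calculation gives a 23.2 kcal/mol barrier in electronic energy above the complex of the two partners at B3LYP-D3(BJ)/def2-SVP in the gas phase. Beside it stands a 23.6 kcal/mol barrier in electronic energy above the complex of the two partners at ωB97M-V/def2-TZVP//B3LYP-D3(BJ)/def2-SVP in the gas phase. The blind forecast of 25.0 kcal/mol for the barrier in electronic energy above the complex of the two partners at B3LYP-D3(BJ)/def2-SVP in the gas phase was 1.8 kcal/mol too high, which counts as a hit.

Do the two new bonds change one after the other, or side by side? Each bond has its own midpoint to look for. C2-C8 is half changed at 43% of the stretch of the path in which the bonds change. Next, C5-O9 is half changed at 52% of that stretch. The blind forecast that C2-C8 would change before C5-O9 along the path has the numbers leaning in its favour: they put C2-C8 ahead, though not by enough on every measure for a firm call.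

How many stages does the path run through, then? On the shape of the path: the forecast that the path would run in two stages does not hold: along the path the bonds change in one stage.

What remains is the product end, where the ring of four atoms stands as drawn. The same two bonds are the ones to read once more. Close to the end of the stretch, 99% into the stretch of the path in which the bonds change, the electronic energy at B3LYP-D3(BJ)/def2-SVP in the gas phase stands at 19.2 kcal/mol below the complex of the two partners; C2-C8 is 1.57 Å long (bond order 0.94), C5-O9 is 1.40 Å long (0.96).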